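One bond has to be made and one has to be broken: in `Fc1ccc([N+:2](=[CH2:1])[CH-:9]/[CH:4]=[CH:3]\[CH3:10])cc1>>Fc1ccc([N:2]([CH3:1])/[CH:9]=[CH:4]\[CH:3]=[CH2:10])cc1`, H10-C1 forms and H10-C10 breaks. The step drawn here, read from left to right, is a [1,6] shift of hydrogen from a methyl group, cis to the dipole on the far carbon of the vinyl group, to the methylene end of a vinyl azomethine ylide, giving an N-methyl-1-aminodiene. But what does the departing hydrogen change in the rest of the drawing? Read the reactant atom by atom: N2 carries a formal plus charge and holds C1 by a double bond, C9, also on N2, carries a formal minus charge, and the chain runs on through C4 and C3 to the methyl carbon C10. In the product both charges are gone. N2-C1 drops to a single bond, and C1 is now a methyl carbon. C10-C3 rises to a double bond, C3-C4 drops to a single bond, and C4-C9 rises to a double bond. The fluorinated benzene ring on N2 is drawn alike on both sides.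

The saddle point and the minima on both sides were optimised at B3LYP-D3(BJ)/def2-SVP, and each other level here is a single point on those same geometries. Two things remain open. How high is the barrier of this step at each level? And how far does that number differ from one level to the next? Before any energy, the convention has to be named. The setting, unless another is named: electronic energy, B3LYP-D3(BJ)/def2-SVP, the gas phase, with a barrier measured from the reactant at its lowest located minimum.

Start with the differences. What does a change of basis set alone do, with the functional kept? From B3LYP-D3(BJ)/def2-SVP to B3LYP-D3(BJ)/6-31G(d)//B3LYP-D3(BJ)/def2-SVP the barrier, counted from the reactant at its lowest located minimum, moves by 0.2 kcal/mol: the two values count as about the same; both barriers are in electronic energy in the gas phase. What does a change of functional alone do, with the basis set kept? From B3LYP-D3(BJ)/def2-SVP to ωB97X-D/def2-SVP//B3LYP-D3(BJ)/def2-SVP the barrier, counted from the reactant at its lowest located minimum, moves by 0.4 kcal/mol: the two values count as about the same; both barriers are in electronic energy in the gas phase. And what of a change in functional and basis set at once? From B3LYP-D3(BJ)/def2-SVP to ωB97M-V/def2-TZVP//B3LYP-D3(BJ)/def2-SVP the barrier, counted from the reactant at its lowest located minimum, rises by 2.2 kcal/mol; both barriers are in electronic energy in the gas phase.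

A difference leaves open where the barrier stands. The geometry's own level comes out with a 5.3 kcal/mol barrier above the reactant at its lowest located minimum, in electronic energy at B3LYP-D3(BJ)/def2-SVP in the gas phase. The change of basis set gives a 5.5 kcal/mol barrier above the reactant at its lowest located minimum, in electronic energy at B3LYP-D3(BJ)/6-31G(d)//B3LYP-D3(BJ)/def2-SVP in the gas phase. The change of functional brings a 4.9 kcal/mol barrier above the reactant at its lowest located minimum, in electronic energy at ωB97X-D/def2-SVP//B3LYP-D3(BJ)/def2-SVP in the gas phase. With both changed, the calculation arrives at a 7.5 kcal/mol barrier above the reactant at its lowest located minimum, in electronic energy at ωB97M-V/def2-TZVP//B3LYP-D3(BJ)/def2-SVP in the gas phase.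

One question is left: what separates the two ends of the step? For the geometry's own level the calculation finds a reaction energy of -24.6 kcal/mol between the reactant and the product, each at its lowest located minimum, in electronic energy at B3LYP-D3(BJ)/def2-SVP in the gas phase. The change of basis set comes with a reaction energy of -25.2 kcal/mol between the reactant and the product, each at its lowest located minimum, in electronic energy at B3LYP-D3(BJ)/6-31G(d)//B3LYP-D3(BJ)/def2-SVP in the gas phase. The change of functional brings a reaction energy of -27.9 kcal/mol between the reactant and the product, each at its lowest located minimum, in electronic energy at ωB97X-D/def2-SVP//B3LYP-D3(BJ)/def2-SVP in the gas phase. With both changed, the step has a reaction energy of -28.5 kcal/mol between the reactant and the product, each at its lowest located minimum, in electronic energy at ωB97M-V/def2-TZVP//B3LYP-D3(BJ)/def2-SVP in the gas phase.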